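`CCC[C-:2]([C:6](C)=[CH2:9])[N+:5](C)=[CH2:3]`

Question: what does exchanging the propyl group on C2 of `[CH2:9]=[C:6](C)[C-:2](CCC)[N+:5](=[CH2:3])C` for a 3,5-difluorophenyl group, giving `C=C(C)[C-](c1cc(F)cc(F)c1)[N+](=C)C`, do to the ring closure of this molecule?

The bond to be made is C3-C9, and no bond is broken outright. In the same step N5-C3 drops to a single bond, C6-C9 drops to a single bond, and C2-C6 rises to a double bond. With its atoms labelled, the propyl member runs `CCC[C-:2]([C:6](C)=[CH2:9])[N+:5](C)=[CH2:3]>>CCC[C:2]1=[C:6](C)[CH2:9][CH2:3][N:5]1C`. The product `CCCC1=C(C)CCN1C` has a five-membered ring with one nitrogen in it, and the 3,5-difluorophenyl member ends in `CC1=C(c2cc(F)cc(F)c2)N(C)CC1`, with the same ring.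

The group that varies stands on C2. That atom is neither end of C3-C9. It is bonded to N5 and C6, the atoms next to C3 and C9, and it is one end of C2-C6. Three questions are open. Does the barrier change with the group on C2, and in which direction? What does C3-C9 look like at the transition state in each member? Where does each step end?

Energies enter here, and unless something else is named, an energy here is an electronic energy at ωB97M-V/def2-TZVP on geometries from B3LYP-D3(BJ)/def2-SVP in the gas phase and a barrier is counted from the reactant at its lowest located minimum. Computed for the two members, going from the propyl member to the 3,5-difluorophenyl member raises the barrier in electronic energy above the reactant at its lowest located minimum at ωB97M-V/def2-TZVP//B3LYP-D3(BJ)/def2-SVP in the gas phase by 2.1 kcal/mol, from 8.2 kcal/mol to 10.3 kcal/mol.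

Now to the transition state of each member. The bond to inspect is C3-C9, the new link between the methylene ends C3 and C9. For this, the bond orders are of Wiberg's kind, in the IAO basis, at B3LYP-D3(BJ)/def2-SVP. Set side by side, the two members are about the same in the C3-C9 distance and the share of its change in bond order that C3-C9 has made, all at the transition state. As for the position of the saddle point along the path, the transition state is early in both members.

Each step ends at its ring product. In the calculation, the reaction energy in electronic energy between the reactant and the product, each at its lowest located minimum at ωB97M-V/def2-TZVP//B3LYP-D3(BJ)/def2-SVP in the gas phase for the 3,5-difluorophenyl member, -50.3 kcal/mol, is higher than that for the propyl member, -51.8 kcal/mol.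

One pair of barriers remains to set beside the pair already given: the barrier in electronic energy above the reactant at its lowest located minimum at B3LYP-D3(BJ)/def2-SVP in the gas phase for the 3,5-difluorophenyl member, 11.2 kcal/mol, is higher than that for the propyl member, 8.8 kcal/mol.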